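In the reaction `N#C[C:6]1(C#N)[CH2:1][N:7]1c1ccoc1>>N#C[C-:6](C#N)[N+:7](c1ccoc1)=[CH2:1]`, two cyano groups sit on C6, two hydrogens on C1 and a furan ring on N7. The furan is attached through a ring carbon that has no bond to the ring oxygen, and its four carbons and one oxygen form a five-membered ring apart from the reacting atoms. The reactant is a three-membered ring of two carbons and one nitrogen, made up of C6, C1 and N7. C6 has no hydrogen: its four bonds run to C1, to N7 and to the carbon of each cyano group. C1 is a methylene carbon between the other two ring atoms, and N7 is a neutral nitrogen with three single bonds, one of them to the furan. All atoms of the reactant are formally uncharged. One bond is lost in this step: C6-C1 breaks, and the three-membered ring opens. N7-C1 rises to a double bond, and C1 becomes a methylene end on a nitrogen that now bears a formal positive charge. C6, left with three bonds, bears a formal negative charge. For this reaction's class there is a card (a summary in numbers, counted over reactions of one class), made from 49 reactions that we computed ourselves; as drawn, each is a ring opening of an aziridine to an azomethine ylide; they all start from an aziridine-2,2-dicarbonitrile with an aryl or hetaryl group on nitrogen. Measured from the minimum at the reactant end of the path, every barrier here is an electronic energy at ωB97M-V/def2-TZVP//B3LYP-D3(BJ)/def2-SVP in the gas phase. 32.6 kcal/mol is the card's median barrier, and 32.1 kcal/mol to 33.5 kcal/mol holds eight of ten of its barriers. With each member left out in turn, the median of the others misses its barrier by 0.6 kcal/mol on the mean and comes within two kcal/mol for 98% of them. Left out in its turn, this reaction is given 32.6 kcal/mol. This reaction's calculated barrier is 32.7 kcal/mol. Of the card's barriers eight in ten fill a range, and this one lies inside it. 0.1 kcal/mol too low: so the estimate came out, a miss smaller than the card's mean error of 0.6 kcal/mol. At the saddle point, C6-C1 spans 2.00 Å to 2.02 Å over the card's middle eight tenths, is estimated at 2.01 Å and calculated at 2.01 Å.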